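Read from left to right, `COC(=O)c1ccc([C@H:5]2[CH:9]=[CH:6][CH2:2][C:1](=O)[O:3]2)cc1>>COC(=O)c1ccc(/[CH:5]=[CH:9]\[CH:6]=[CH2:2])cc1.O=[C:1]=[O:3]` has two bonds to break, C2-C1 and C5-O3, and the drawing joins no new pair of atoms. The other changes are these: C2-C6 rises to a double bond, C9-C5 rises to a double bond, O3-C1 rises to a double bond, and C6-C9 drops to a single bond.

The step drawn here, read from left to right, is a retro-hetero-Diels-Alder loss of carbon dioxide from a 3,6-dihydro-2-pyranone to a diene.

The heterocycle of the reactant has six ring atoms, five carbons and one oxygen. Going round it from the oxygen one meets O3, then the carbonyl carbon C1, the methylene carbon C2, the alkene carbons C6 and C9, and C5, which is bonded back to O3. C5 bears one hydrogen and the benzene ring, and it is the one stereocentre of the reactant. The para position of that benzene ring carries the methyl ester group, which stands untouched on both sides of the arrow.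

On the right of the arrow one molecule has become two. The carbons C5, C9, C6 and C2 now form a chain with the benzene ring on C5, and C2 is its methylene end, holding two hydrogens on both sides of the arrow. The double bond at C9-C5 is drawn cis, with the benzene ring and C6 on the same side. C1 departs with O3 and its carbonyl oxygen as carbon dioxide.

The bonds to look at on the path are the two single bonds that tie the carbon dioxide unit to the chain, C2-C1 on one side and C5-O3 on the other. How do these two stand on the climb? For all that comes, energies are given in electronic energy at B3LYP-D3(BJ)/def2-SVP in the gas phase, unless something else is named, and a barrier is counted from the minimum at the reactant end of the path. In the same way, bond orders are Wiberg bond orders in the IAO basis and charges are IAO charges. The two ring bonds can now be read off directly: at 3% of the stretch of the path in which the bonds change the electronic energy at B3LYP-D3(BJ)/def2-SVP in the gas phase is 10.4 kcal/mol above the minimum at the reactant end of the path, with C2-C1 at 1.52 Å (bond order 0.95), C5-O3 at 1.63 Å (0.81).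

How high does the path go? The climb comes out as a barrier of 37.5 kcal/mol in electronic energy above the minimum at the reactant end of the path at B3LYP-D3(BJ)/def2-SVP in the gas phase, beside a barrier of 45.5 kcal/mol in electronic energy above the minimum at the reactant end of the path at ωB97M-V/def2-TZVP//B3LYP-D3(BJ)/def2-SVP in the gas phase.

Where on the stretch does the transition state stand? The transition state lies at 56% of the stretch of the path in which the bonds change. Judged by how far the bond changes have come, the transition state is central.

Does the path divide into separate parts on its way across? The path runs in one stage.

Within that path, do C2-C1 and C5-O3 change together or one after the other? Along the path C5-O3 changes before C2-C1. C5-O3 is further along than C2-C1 at the transition state. In numbers, C5-O3 reaches half of its change at 41% of the stretch of the path in which the bonds change, and C2-C1 reaches half of its change at 64% of that stretch.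

Past the transition state the same pair of ring bonds is the thing to look at once more. What is left of C2-C1 and C5-O3 at the close of the stretch? At 98% of the stretch of the path in which the bonds change the electronic energy at B3LYP-D3(BJ)/def2-SVP in the gas phase is 17.2 kcal/mol above the minimum at the reactant end of the path, with C2-C1 at 2.34 Å (bond order 0.09), C5-O3 at 2.50 Å (0.02). At 98% of that stretch the path is not yet at its end: the energy there lies 19.4 kcal/mol above the minimum at the product end of the path. The step has a reaction energy in electronic energy between the minima at the two ends of the path at B3LYP-D3(BJ)/def2-SVP in the gas phase that comes to -2.2 kcal/mol.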